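Step to keep straight: `CC(C)[CH2:4][C:8](=[O:6])[N-:5][N+:1](C)(C)C>>CC(C)[CH2:4][N:5]=[C:8]=[O:6].C[N:1](C)C`. C4-N5 has to form, while C4-C8 and N5-N1 have to break. In the reactant C4 is a methylene bonded to C8, and in the product it is bonded to N5. On the left N5 carries the negative charge and N1 the positive one; both products are neutral. N1 leaves with its three methyl groups as a neutral amine. C8 stays bonded to O6 and N5, and C8-N5 rises to a double bond. As drawn, from left to right, this step is a Curtius-type rearrangement of an N-acyl aminimide, the carbon group passing from the acyl carbon to nitrogen as the tertiary amine leaves.

What is open: how high is the saddle point of this step? And when someone quotes "the barrier", which number do they mean, given that one saddle point can be quoted in several kinds of energy and at several levels? How far apart do those numbers lie?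

Convention for everything below: the level is ωB97M-V/def2-TZVP//B3LYP-D3(BJ)/def2-SVP in the gas phase and the energies are given in electronic energy, unless something else is named; a barrier is counted from the reactant at its lowest located minimum. The bare electronic number comes first: the step faces a barrier of 36.7 kcal/mol in electronic energy above the reactant at its lowest located minimum at ωB97M-V/def2-TZVP//B3LYP-D3(BJ)/def2-SVP in the gas phase.

Now the kinds of energy, one at a time. With zero-point energy included, the step shows a barrier of 32.8 kcal/mol in electronic energy with zero-point energy above the reactant at its lowest located minimum at ωB97M-V/def2-TZVP//B3LYP-D3(BJ)/def2-SVP in the gas phase. The enthalpy of activation is the enthalpy of the transition state minus that of the reactant, each being the electronic energy plus zero-point, thermal and pressure-volume terms. Here the calculation has a barrier of 33.8 kcal/mol in enthalpy above the reactant at its lowest located minimum at ωB97M-V/def2-TZVP//B3LYP-D3(BJ)/def2-SVP in the gas phase. The harmonic treatment then brings a barrier of 30.9 kcal/mol in free energy (harmonic, 1 atm) above the reactant at its lowest located minimum at ωB97M-V/def2-TZVP//B3LYP-D3(BJ)/def2-SVP in the gas phase. Treating the low modes after Grimme, the step has a barrier of 31.4 kcal/mol in free energy (low modes after Grimme, 1 atm) above the reactant at its lowest located minimum at ωB97M-V/def2-TZVP//B3LYP-D3(BJ)/def2-SVP in the gas phase. Then the standard state changes. The harmonic version reads as a barrier of 30.9 kcal/mol in free energy (harmonic, 1 M) above the reactant at its lowest located minimum at ωB97M-V/def2-TZVP//B3LYP-D3(BJ)/def2-SVP in the gas phase. The Grimme version comes out as a barrier of 31.4 kcal/mol in free energy (low modes after Grimme, 1 M) above the reactant at its lowest located minimum at ωB97M-V/def2-TZVP//B3LYP-D3(BJ)/def2-SVP in the gas phase.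

Next, the same geometries at other levels. With the saddle point and the minima on both sides kept as optimised at B3LYP-D3(BJ)/def2-SVP, the barrier in electronic energy above the reactant at its lowest located minimum in the gas phase comes to 32.5 kcal/mol at B3LYP-D3(BJ)/def2-SVP, 37.2 kcal/mol at M06-2X/6-311+G(d,p), 38.6 kcal/mol at ωB97X-D/def2-SVP, 35.7 kcal/mol at ωB97X-D/def2-TZVP and 36.7 kcal/mol at ωB97M-V/def2-TZVP. Note for later, each against the geometry's own level: going from B3LYP-D3(BJ)/def2-SVP to M06-2X/6-311+G(d,p)//B3LYP-D3(BJ)/def2-SVP, in electronic energy in the gas phase, raises the barrier, counted from the reactant at its lowest located minimum, by 4.7 kcal/mol. Next, going from B3LYP-D3(BJ)/def2-SVP to ωB97X-D/def2-SVP//B3LYP-D3(BJ)/def2-SVP, in electronic energy in the gas phase, raises the barrier, counted from the reactant at its lowest located minimum, by 6.1 kcal/mol. Then, going from B3LYP-D3(BJ)/def2-SVP to ωB97X-D/def2-TZVP//B3LYP-D3(BJ)/def2-SVP, in electronic energy in the gas phase, raises the barrier, counted from the reactant at its lowest located minimum, by 3.2 kcal/mol.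

Where the step leads: the carbon group is on N5, and the amine has gone. The path ends with a -27.0 kcal/mol reaction energy in electronic energy between the minima at the two ends of the path at B3LYP-D3(BJ)/def2-SVP in the gas phase. The same path shows a -21.9 kcal/mol reaction energy in electronic energy between the minima at the two ends of the path at ωB97M-V/def2-TZVP//B3LYP-D3(BJ)/def2-SVP in the gas phase.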